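`C[C@@H:9]1[CH:2]=[C:6](c2ccc(F)cc2)[CH2:7][N:1]=[N:8]1`

The bonds to break and to make are read from the labels on C9, N8, C7 and N1 in `C[C@@H:9]1[CH:2]=[C:6](c2ccc(F)cc2)[CH2:7][N:1]=[N:8]1>>C/[CH:9]=[CH:2]/[C:6](c1ccc(F)cc1)=[CH2:7].[N:1]#[N:8]`. As drawn, from left to right, this step is a retro-Diels-Alder loss of dinitrogen from a 3,6-dihydropyridazine to a diene. On the left stands one molecule, a six-membered ring of C9, C2, C6, C7, N1 and N8, with a double bond between N1 and N8 and another between C2 and C6. On the right stand two molecules, an open-chain diene and dinitrogen. The two bonds that have to break are C9-N8 and C7-N1, the carbon-nitrogen links that hold the nitrogen pair in the ring. With both gone, N1 and N8 leave as a separate molecule, in which N1-N8 is a triple bond. In the carbon chain, C9-C2 rises to a double bond, C6-C7 rises to a double bond, and C2-C6 drops to a single bond. Each of these new double bonds lies between atoms already joined on the left, and no new link appears between atoms that were apart. C9 carries a methyl group and a hydrogen and is a stereocentre as drawn; on the right it is an alkene carbon, with C9-C2 drawn trans. C7 is a ring methylene on the left and the terminal methylene of the diene on the right. C6 bears the para-fluorophenyl group. Both reaction energies are taken between the separate, relaxed molecules of the two sides, the reactant side's energy being taken off the product side's; everything here is at B3LYP-D3(BJ)/def2-SVP in the gas phase, the geometries and harmonic frequencies too; the class is one in which one molecule becomes two. The electronic reaction energy of this step, -30.4 kcal/mol, becomes -34.5 kcal/mol with zero-point energy: the correction amounts to -4.1 kcal/mol. The correction is a change in zero-point energy, the energy that every vibration keeps even at absolute zero: two molecules made from one have fewer vibrations together than the one had. Leaving the class aside and counting all 8,144 computed steps in which one molecule becomes two, none larger than 24 non-hydrogen atoms, the median correction is -3.8 kcal/mol, four in five from -5.0 kcal/mol to -2.4 kcal/mol; a step of an unknown class can go by this: take 3.8 kcal/mol off its electronic reaction energy, give or take 1.4 kcal/mol. For the 345 steps counted in this class alone the correction has a median of -4.0 kcal/mol and spans -4.3 kcal/mol to -3.7 kcal/mol in four cases of five; the step told here stands inside that range. For a further step of the class: take 4.0 kcal/mol off its electronic reaction energy to obtain the one with zero-point energy; margin 0.3 kcal/mol, as far as that range reaches from the median; both margins are on the correction between the two kinds of energy, neither on the level's own error. For this step the coarser estimate is -34.2 kcal/mol, the computed value -34.5 kcal/mol: 0.3 kcal/mol away, inside the coarser rule's margin of 1.4 kcal/mol. The class's rule, worked likewise: -30.4 kcal/mol less 4.0 kcal/mol gives -34.4 kcal/mol, 0.1 kcal/mol from the computed -34.5 kcal/mol, inside the class's margin of 0.3 kcal/mol; the nearer estimate is the class's. B3LYP-D3(BJ)/def2-SVP puts this step's electronic reaction energy too high: on the same geometries ωB97M-V/def2-TZVP gives -35.4 kcal/mol.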